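`C[C:1](=O)[NH2:9].C/[N:2]=[N:7]\N`

Student: What does it do to the barrier if the hydrogen on N7 of the azo partner is swapped for an amino group?

Let us read the drawn structures before any number. Both members use the same amide, `CC(N)=O`, and in both it meets a methyl-substituted azo compound: `C/N=N\N` in the amino member, `[H]/N=N\C` in the hydrogen member. The amino member's reaction is `C[C:1](=O)[NH2:9].C/[N:2]=[N:7]\N>>C[N:2]([N:7](N)[NH2:9])[C:1](C)=O`. Between reactants and product N2-C1 forms, N7-N9 forms and C1-N9 breaks, and the reacting atoms make a ring of four atoms at the transition state. C1 bears the carbonyl oxygen and a methyl group, N2 bears a methyl group, and N9 is the amide nitrogen with its two hydrogens. The varied group sits directly on N7, an atom that receives a new bond, and next to N2.

The forecaster reasoned that the lone pair of the amino group would push electron density toward N2 and make it the better nucleophile toward C1. It thought that this bond should dominate the transition state. The forecaster argued that the same donation would make N7 a weaker electrophile toward N9, and that lone-pair repulsion among three nitrogens in a row would give back part of the gain. On balance it expected the amino member to have the lower barrier.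

For the convention, energies are given in electronic energy at B3LYP-D3/TZVP in the gas phase, unless something else is named, and a barrier is counted from the separate reactants, each as the data set optimised it on its own. The energies are the RGD1 data set's own, at B3LYP-D3/TZVP; the set assigned each saddle point to its reaction with a trained classifier and reports no path followed from any of them at a DFT level; bond orders and charges are ours, at B3LYP-D3(BJ)/def2-SVP on the data set's geometries. On the two barriers, the barrier in electronic energy at B3LYP-D3/TZVP in the gas phase (above the separate reactants, each as the data set optimised it on its own) of the amino member and that of the hydrogen member lie 0.4 kcal/mol apart, which counts as about the same. On the two members side by side: the blind forecast that the amino member would have the lower barrier does not hold: the barrier in electronic energy at B3LYP-D3/TZVP in the gas phase (above the separate reactants, each as the data set optimised it on its own) for the hydrogen member, 61.2 kcal/mol, and that for the amino member, 61.6 kcal/mol, are about the same.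

Now the two transition states, and here by bond order is meant the Wiberg bond order in the IAO basis, by charge the IAO charge, at B3LYP-D3(BJ)/def2-SVP on the data set's geometries. The group stands on N7. The bond to ask about next is N7-N9. The calculation gives that at the transition state of the amino member, N2-C1 is further along than N7-N9, and that C1-N9 is further along than N7-N9 at the transition state of the amino member. For the other two bonds, at the transition state of the amino member, C1-N9 and N2-C1 are about equally far along, and N2-C1 and C1-N9 are about equally far along at the transition state of the hydrogen member. Over all three bonds, the mean share of their change in bond order that the three forming and breaking bonds have made at the transition state of the amino member, 61%, is larger than that at the transition state of the hydrogen member, 54%. On how evenly they change, the synchronicity at the transition state of the hydrogen member, 0.95, is larger than that at the transition state of the amino member, 0.84. The calculation finds that the transition state of the amino member is late, while the transition state of the hydrogen member is central.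

Next come the charges on the four ring atoms. At the substituted atom, the charge on N7 at the transition state of the hydrogen member, -0.18 e, is more negative than that at the transition state of the amino member, 0.03 e. At its new bonding partner, the charge on N9 at the transition state of the hydrogen member, -0.45 e, is more positive than that at the transition state of the amino member, -0.68 e. For the azo nitrogen bound for the carbonyl carbon, the charge on N2 at the transition state of the amino member, -0.08 e, is more positive than that at the transition state of the hydrogen member, -0.17 e, and for that carbon the charge on C1 at the transition state of the hydrogen member, 0.45 e, and that at the transition state of the amino member, 0.45 e, are about the same.

What remains is the product side, where the calculation gives that the reaction energy in electronic energy at B3LYP-D3/TZVP in the gas phase (between the molecules of the two sides, each as the data set optimised it on its own) for the amino member, 15.3 kcal/mol, is higher than that for the hydrogen member, 2.0 kcal/mol.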